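Groups first, straight from the drawing: `C[C:5](=[CH2:9])[C:8](F)=[CH2:1].C/[N:6]=[CH:3]/C1CC1>>C[C:5]1=[C:8](F)[CH2:1][N:6](C)[C@H:3](C2CC2)[CH2:9]1`. The partner on the left has two double bonds, C9-C5 and C8-C1, joined through C5 and C8. C5 carries a methyl group and C8 carries a fluorine, and C9 and C1 are plain methylene ends. The partner on the right has one double bond, C3-N6. N6 carries a methyl group, and C3 carries a cyclopropyl group and one hydrogen.

As drawn, from left to right, this step is a hetero-Diels-Alder reaction of a diene with a heterodienophile. Two bonds form, C9-C3 and C1-N6. C5-C8 rises to a double bond, and C9-C5, C8-C1 and C3-N6 each drop to a single bond. The fluorine stays on C8 and the methyl group stays on C5, with both carbons now in the ring of the product. At the saddle point the reacting atoms form a ring of six atoms, and the shape is endo, with cyclopropyl as the reference group.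

The saddle point and the minima on both sides were optimised at B3LYP-D3(BJ)/def2-SVP, and every other level here is a single point on those geometries. Open questions for this one saddle point: which way does the barrier shift at each of the other levels, and by how much? How high does it then stand at each one? And what is the reaction energy at each level?

The level is B3LYP-D3(BJ)/def2-SVP in the gas phase, the energies are given in electronic energy and a barrier is counted from the separated molecules, unless something else is named.

Shifts before barriers, one level at a time. To begin, with B3LYP-D3(BJ)/def2-SVP as the reference, B3LYP/6-31G(d)//B3LYP-D3(BJ)/def2-SVP gives a barrier, counted from the separated molecules, that is 11.9 kcal/mol higher, in electronic energy in the gas phase. Keeping that name and changing the basis set, with B3LYP-D3(BJ)/def2-SVP as the reference, B3LYP/def2-SVP//B3LYP-D3(BJ)/def2-SVP gives a barrier, counted from the separated molecules, that is 11.4 kcal/mol higher, in electronic energy in the gas phase. Back on the name of the geometry's own level, with another basis set, with B3LYP-D3(BJ)/def2-SVP as the reference, B3LYP-D3(BJ)/def2-TZVP//B3LYP-D3(BJ)/def2-SVP gives a barrier, counted from the separated molecules, that is 4.8 kcal/mol higher, in electronic energy in the gas phase. The last two levels carry other names altogether. Next in line, with B3LYP-D3(BJ)/def2-SVP as the reference, ωB97M-V/def2-TZVP//B3LYP-D3(BJ)/def2-SVP gives a barrier, counted from the separated molecules, that is 6.8 kcal/mol higher, in electronic energy in the gas phase. To close the shifts, with B3LYP-D3(BJ)/def2-SVP as the reference, ωB97X-D/def2-SVP//B3LYP-D3(BJ)/def2-SVP gives a barrier, counted from the separated molecules, that is 3.2 kcal/mol higher, in electronic energy in the gas phase.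

Now the barriers themselves, in that same order, behind the reference. In the calculation, the barrier in electronic energy above the separated molecules in the gas phase, always with the saddle point and the minima on both sides as optimised at B3LYP-D3(BJ)/def2-SVP, comes to 23.4 kcal/mol at B3LYP-D3(BJ)/def2-SVP, 35.3 kcal/mol at B3LYP/6-31G(d), 34.8 kcal/mol at B3LYP/def2-SVP, 28.2 kcal/mol at B3LYP-D3(BJ)/def2-TZVP, 30.2 kcal/mol at ωB97M-V/def2-TZVP and 26.6 kcal/mol at ωB97X-D/def2-SVP.

Now the reaction energies, for the same two sides of the step and in the same order of levels. The reference entry is a -31.4 kcal/mol reaction energy in electronic energy between the separate, relaxed molecules of the two sides at B3LYP-D3(BJ)/def2-SVP in the gas phase. Beside it stands a -20.2 kcal/mol reaction energy in electronic energy between the separate, relaxed molecules of the two sides at B3LYP/6-31G(d)//B3LYP-D3(BJ)/def2-SVP in the gas phase. Next comes a -21.9 kcal/mol reaction energy in electronic energy between the separate, relaxed molecules of the two sides at B3LYP/def2-SVP//B3LYP-D3(BJ)/def2-SVP in the gas phase. Then comes a -22.8 kcal/mol reaction energy in electronic energy between the separate, relaxed molecules of the two sides at B3LYP-D3(BJ)/def2-TZVP//B3LYP-D3(BJ)/def2-SVP in the gas phase. The calculation also has a -31.4 kcal/mol reaction energy in electronic energy between the separate, relaxed molecules of the two sides at ωB97M-V/def2-TZVP//B3LYP-D3(BJ)/def2-SVP in the gas phase. My notes on this step end with a -39.4 kcal/mol reaction energy in electronic energy between the separate, relaxed molecules of the two sides at ωB97X-D/def2-SVP//B3LYP-D3(BJ)/def2-SVP in the gas phase.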